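Notes to self on one fork. Every path here starts from the same pair of molecules: the diene `FC(F)(F)[C:9]([CH:3]=[CH2:6])=[CH2:8]`, with the trifluoromethyl group on C9, and the aldehyde `FC[CH:7]=[O:4]`, with the fluoromethyl group on C7. The diene has two methylene ends: C8 sits on C9, and C6 sits on C3. The aldehyde offers C7 and O4. Two bonds form on each path and a six-membered ring closes. What differs is which diene end goes to which aldehyde atom.

On the meta paths, C8-C7 and C6-O4 form, giving `FC[C@H:7]1[CH2:8][C:9](C(F)(F)F)=[CH:3][CH2:6][O:4]1`. In that ring, C8 stands between C7 and C9, and C6 carries O4. On the para paths, C6-C7 and C8-O4 form, giving `FC[C@@H:7]1[CH2:6][CH:3]=[C:9](C(F)(F)F)[CH2:8][O:4]1`. Here C6 stands between C7 and C3, and C8 stands between C9 and O4. In either product, C9-C3 is the ring double bond, and C8-C9, C3-C6 and C7-O4 have dropped to single bonds.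

Each of these two bond patterns then goes by two names, exo and endo, which makes four paths: exo meta, exo para, endo para, endo meta. The endo names end at `FC[C@@H:7]1[CH2:8][C:9](C(F)(F)F)=[CH:3][CH2:6][O:4]1` and `FC[C@H:7]1[CH2:6][CH:3]=[C:9](C(F)(F)F)[CH2:8][O:4]1`, and each is drawn as the mirror image of its exo partner, but the drawn configuration at C7 is arbitrary, since every path gives both enantiomers.

Questions to keep open: how long are the two new bonds at each transition state? How high is each barrier? How wide is the gap between the two endo paths? Where does each transition state stand along its path?

Convention for what comes next: by bond order is meant the Wiberg bond order in the IAO basis, by charge the IAO charge, at B3LYP-D3(BJ)/def2-SVP. On every path the reacting atoms form a ring of six atoms at the transition state. Start with exo meta, whose optimised structure has lengths of 2.07 Å for C8-C7 and 2.05 Å for C6-O4 at the transition state of the exo meta path. The exo para saddle point comes with lengths of 2.08 Å for C6-C7 and 2.01 Å for C8-O4 at the transition state of the exo para path. Turning to the endo names, the endo para saddle point has lengths of 2.06 Å for C6-C7 and 2.00 Å for C8-O4 at the transition state of the endo para path. The endo meta saddle point has lengths of 2.05 Å for C8-C7 and 2.03 Å for C6-O4 at the transition state of the endo meta path.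

Now the heights. For the energies, the setting, unless another is named: electronic energy, ωB97M-V/def2-TZVP//B3LYP-D3(BJ)/def2-SVP, the gas phase, with a barrier measured from the separated molecules. In rising order of the barrier in electronic energy above the separated molecules at ωB97M-V/def2-TZVP//B3LYP-D3(BJ)/def2-SVP in the gas phase: the endo para path, 20.6 kcal/mol; the endo meta path, 22.2 kcal/mol, and the exo para path, 22.7 kcal/mol, about the same; the exo meta path, 23.8 kcal/mol.

On the pair of endo paths, the endo para path is favoured over the endo meta path, of the paths computed, and the barrier in electronic energy above the separated molecules at ωB97M-V/def2-TZVP//B3LYP-D3(BJ)/def2-SVP in the gas phase of the endo para path lies 1.6 kcal/mol below that of the endo meta path. Keeping the para bonds and changing the name, the barrier in electronic energy above the separated molecules at ωB97M-V/def2-TZVP//B3LYP-D3(BJ)/def2-SVP in the gas phase of the endo para path lies 2.1 kcal/mol below that of the exo para path. Changing both the bonds and the name, the barrier in electronic energy above the separated molecules at ωB97M-V/def2-TZVP//B3LYP-D3(BJ)/def2-SVP in the gas phase of the exo meta path lies 3.2 kcal/mol above that of the endo para path.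

Next, how do the transition states differ? Position along the path comes up here: the transition state of the exo meta path is early. For the other three, the transition state of the exo para path is central, the transition state of the endo para path is central, and the transition state of the endo meta path is central.

Then the charges, taking the endo pair as the contrast. On the para bond pattern, C6 is the diene end bonding to C7, and C8 is the one bonding to O4. The endo para structure has C6 with a charge of -0.28 e at the transition state of the endo para path and C8 with a charge of -0.12 e. On the meta bond pattern those two labels trade roles, and the endo meta structure has C8 with a charge of -0.28 e at the transition state of the endo meta path and C6 with a charge of -0.12 e.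

What about the products? In rising order of the reaction energy in electronic energy between the separate, relaxed molecules of the two sides at ωB97M-V/def2-TZVP//B3LYP-D3(BJ)/def2-SVP in the gas phase: the endo meta path, -33.0 kcal/mol, and the exo meta path, -33.0 kcal/mol, and the endo para path, -32.2 kcal/mol, and the exo para path, -32.2 kcal/mol, about the same.

Also worth keeping for later, for the endo pair again: the endo para path has a 13.9 kcal/mol barrier in electronic energy above the separated molecules at B3LYP-D3(BJ)/def2-SVP in the gas phase on the endo para path. The endo meta path has a 15.1 kcal/mol barrier in electronic energy above the separated molecules at B3LYP-D3(BJ)/def2-SVP in the gas phase on the endo meta path.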